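Look at the two molecules with me before any energy is mentioned. The base is `C[S-:3]`, a sulfur atom S3 that carries a formal negative charge and one methyl group. The substrate is `[CH3:7][CH2:4][Br:8]`, in which C4 bears the bromine Br8 and two hydrogens, while its neighbour C7 is a methyl carbon, and H7 is one of its hydrogens. What must change? S3-H7 forms, H7-C7 breaks, C4-Br8 breaks, and C7-C4 rises to a double bond. The products are `CS`, `C=C` and `[Br-]`, and the transition state has the anti shape.

What would you say from the structures alone? The forecaster reasoned that the anti shape should be the best way to run such a step. It thought that the unbranched carbons would offer no alkyl groups to stabilise the incipient double bond. The forecaster judged the thiolate a diffuse and weakly basic anion, so it expected a barrier above what a strong alkoxide would give. The forecaster argued that the bond trade should be mildly favourable (a mistake, since by bond strengths alone it is unfavourable), and that moving the charge to bromide should make the step clearly downhill.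

Now you need a convention, stated once: unless something else is named, an energy here is an electronic energy at ωB97M-V/def2-TZVP on geometries from B3LYP-D3(BJ)/ma-def2-SVP (with p functions on hydrogen) in a conductor-like polarizable continuum model of acetonitrile, and a barrier is counted from the separated molecules; the geometries were optimised in that medium too. How high is the saddle point on that footing? The calculation finds a barrier in electronic energy above the separated molecules at ωB97M-V/def2-TZVP//B3LYP-D3(BJ)/ma-def2-SVP (with p functions on hydrogen) in a conductor-like polarizable continuum model of acetonitrile that comes to 20.1 kcal/mol. The blind forecast of 24.0 kcal/mol for the barrier in electronic energy above the separated molecules at ωB97M-V/def2-TZVP//B3LYP-D3(BJ)/ma-def2-SVP (with p functions on hydrogen) in a conductor-like polarizable continuum model of acetonitrile came out 3.9 kcal/mol too high. For the two sides as a whole, the same treatment yields a reaction energy of -14.5 kcal/mol in electronic energy between the separate, relaxed molecules of the two sides at ωB97M-V/def2-TZVP//B3LYP-D3(BJ)/ma-def2-SVP (with p functions on hydrogen) in a conductor-like polarizable continuum model of acetonitrile. On that energy balance, the blind forecast of -20.0 kcal/mol for the reaction energy in electronic energy between the separate, relaxed molecules of the two sides at ωB97M-V/def2-TZVP//B3LYP-D3(BJ)/ma-def2-SVP (with p functions on hydrogen) in a conductor-like polarizable continuum model of acetonitrile came out 5.5 kcal/mol too low.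

From where else can you count? The two partners form a complex, and from it you obtain a barrier in electronic energy above the complex of the two partners at ωB97M-V/def2-TZVP//B3LYP-D3(BJ)/ma-def2-SVP (with p functions on hydrogen) in a conductor-like polarizable continuum model of acetonitrile that comes to 22.1 kcal/mol. At the geometry's own level, counted from the complex of the two partners the barrier in electronic energy at B3LYP-D3(BJ)/ma-def2-SVP (with p functions on hydrogen) in a conductor-like polarizable continuum model of acetonitrile is 1.7 kcal/mol higher than counted from the separated molecules. Keep basis-set superposition in mind: with a double-zeta basis, partners that sit close use each other's basis functions, so the complex and the saddle point both come out a few kcal/mol too low relative to the separated molecules.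

Which number do you get if you change only the level? Keeping the structures of the saddle point and of the minima on both sides as B3LYP-D3(BJ)/ma-def2-SVP (with p functions on hydrogen) gave them, the barrier in electronic energy above the separated molecules in a conductor-like polarizable continuum model of acetonitrile is 11.6 kcal/mol at B3LYP-D3(BJ)/ma-def2-SVP (with p functions on hydrogen), 10.5 kcal/mol at B3LYP-D3(BJ)/def2-TZVP, 13.6 kcal/mol at PBE0-D3(BJ)/def2-TZVP, 19.0 kcal/mol at ωB97X-D/def2-TZVP and 20.1 kcal/mol at ωB97M-V/def2-TZVP.

The medium comes last. Going from the gas phase to a conductor-like polarizable continuum model of dichloromethane at B3LYP-D3(BJ)/ma-def2-SVP (with p functions on hydrogen), both on the geometries optimised in a conductor-like polarizable continuum model of acetonitrile, in electronic energy, raises the barrier, counted from the separated molecules, by 17.0 kcal/mol. Next, going from the gas phase to a conductor-like polarizable continuum model of acetonitrile at B3LYP-D3(BJ)/ma-def2-SVP (with p functions on hydrogen), both on the geometries optimised in a conductor-like polarizable continuum model of acetonitrile, in electronic energy, raises the barrier, counted from the separated molecules, by 18.7 kcal/mol. Finally, going from the gas phase to a conductor-like polarizable continuum model of water at B3LYP-D3(BJ)/ma-def2-SVP (with p functions on hydrogen), both on the geometries optimised in a conductor-like polarizable continuum model of acetonitrile, in electronic energy, raises the barrier, counted from the separated molecules, by 19.0 kcal/mol.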